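`C[C@:3]1(c2cc(F)cc(F)c2)[CH2:2][C:5](=O)[O:8]1`

On C3 in `C[C@:3]1(c2cc(F)cc(F)c2)[CH2:2][C:5](=O)[O:8]1>>C[C:3](c1cc(F)cc(F)c1)=[O:8].O=[C:5]=[CH2:2]` sit a methyl group and a phenyl ring with fluorine atoms at both meta positions; C2, next to it, is a methylene carbon, and C5 is a carbonyl carbon. The step drawn here, read from left to right, is a [2+2] cycloreversion of a beta-lactone to a ketene and a carbonyl compound. The reactant `C[C@:3]1(c2cc(F)cc(F)c2)[CH2:2][C:5](=O)[O:8]1` holds a four-membered ring. Its ring atoms are C3, C2, C5 and the ring oxygen O8, and O8 is bonded to both C3 and C5. The ring is a cyclic ester. C3 is a stereocentre as drawn. Two separate molecules stand on the product side. One is the aryl methyl ketone `C[C:3](=[O:8])c1cc(F)cc(F)c1`, in which C3 is the carbonyl carbon and O8 the carbonyl oxygen; C3 is bonded to three atoms there and is no stereocentre. The other is ketene, `[CH2:2]=[C:5]=O`, in which C5 is the central carbon of a chain of three heavy atoms, double-bonded to its oxygen on one side and to C2 on the other, and C2 is the terminal methylene carbon. The ring bonds C2-C3 and O8-C5 break. C2-C5 rises to a double bond. C3-O8 rises to a double bond. A reaction energy is the difference between the separate, relaxed molecules of the two sides; all energies are electronic energies in the gas phase; both levels are run on one set of geometries, from B3LYP-D3(BJ)/def2-SVP. This step's reaction energy is 25.8 kcal/mol at B3LYP-D3(BJ)/def2-SVP and 20.1 kcal/mol at B3LYP-D3(BJ)/def2-TZVP: a shift of -5.7 kcal/mol. Over 167 counted steps of this class, shifts run from -7.3 kcal/mol to -5.4 kcal/mol in eight cases of ten, with a median of -5.9 kcal/mol; this step is among those counted and lies inside that span. Given a further step of the class, the reaction energy at B3LYP-D3(BJ)/def2-TZVP is estimated as the one at B3LYP-D3(BJ)/def2-SVP less 5.9 kcal/mol, give or take 1.4 kcal/mol (how far the span above reaches from its median); the margin is on the shift between the two levels alone, not on how accurate either level is. This step by the rule: 25.8 kcal/mol less 5.9 kcal/mol comes to 19.9 kcal/mol; the calculation at B3LYP-D3(BJ)/def2-TZVP has 20.1 kcal/mol; the difference, 0.2 kcal/mol, is inside the margin. On the same geometries the more reliable ωB97M-V/def2-TZVP gives this step a reaction energy of +27.1 kcal/mol.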